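Take nothing on trust, and begin at the reactant end of the path, where every bond still stands as drawn: `CC(=O)[CH:7]=[N+:6]=[N-:9].C1CC1[C:4]#[CH:5]>>CC(=O)[C@@H:7]1[N:6]=[N:9][C:4](C2CC2)=[CH:5]1`. The step drawn here, read from left to right, is a 1,3-dipolar cycloaddition of a diazo compound to an alkyne.

Read the left side atom by atom. C7 carries one hydrogen and the carbonyl group, and it is joined to N6. N6 bears the formal plus charge, and N9, at the end of the chain, bears the formal minus charge. In the alkyne, C4 carries the cyclopropyl ring and C5 carries a hydrogen.

Now read the right side with the same care. C7 is bonded to C5 and N9 is bonded to C4, so a ring of five atoms closes: C7, N6, N9, C4, C5. The cyclopropyl ring stays on C4, and the carbonyl group stays on C7. C7 keeps its hydrogen and now has four neighbours: the hydrogen, the carbonyl carbon, N6 and C5. C5 keeps its hydrogen too. Every atom on the left reappears on the right, and nothing is lost from either molecule.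

Two bonds form, C7-C5 and N9-C4. C7-N6 drops to a single bond. C5-C4 is drawn triple on the left and double on the right, and N6-N9 is drawn double on both sides.

A sceptic wants the terms of every number: here the level is B3LYP-D3(BJ)/def2-SVP in the gas phase, energies are told in electronic energy and a barrier is measured from the complex of the two partners, save where something else is named, and bond orders are Wiberg bond orders in the IAO basis.

On the climb, how far apart are C7 and C5, and how far apart are N9 and C4? 25% into the stretch of the path in which the bonds change, the electronic energy at B3LYP-D3(BJ)/def2-SVP in the gas phase stands at 19.6 kcal/mol above the complex of the two partners; C7-C5 is 2.28 Å long (bond order 0.23), N9-C4 is 2.35 Å long (0.20).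

Where does the transition state lie? The transition state comes at 32% of the stretch of the path in which the bonds change.

How high is it? The calculation gives a barrier of 20.2 kcal/mol above the complex of the two partners, in electronic energy at B3LYP-D3(BJ)/def2-SVP in the gas phase. Beside it stands a barrier of 22.4 kcal/mol above the complex of the two partners, in electronic energy at ωB97M-V/def2-TZVP//B3LYP-D3(BJ)/def2-SVP in the gas phase.

In the transition state the carbonyl group on C7 is s-trans to the C7-N6 double bond, and the reacting atoms form a ring of five atoms.

How far have the bonds changed at that transition state? Judged by how far the bond changes have come at the transition state, 28% on average (under 40% early, over 60% late), the transition state is early; the per cent of the stretch says where it lies on the way, which is another measure. The path has a single stage.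

Do C7-C5 and N9-C4 ever reach the bond order of a real single bond? 99% into the stretch of the path in which the bonds change, the electronic energy at B3LYP-D3(BJ)/def2-SVP in the gas phase stands at 32.5 kcal/mol below the complex of the two partners; C7-C5 is 1.52 Å long (bond order 1.00), N9-C4 is 1.56 Å long (0.99). From the point at 99% of that stretch the energy has 8.4 kcal/mol yet to fall to the minimum at the product end of the path. The step carries a -40.9 kcal/mol reaction energy between the minima at the two ends of the path, in electronic energy at B3LYP-D3(BJ)/def2-SVP in the gas phase.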